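`C(CCc1[c:1]c(c(c(O)c1)O)OC[CH:2]=[CH2:5])O[C@H]1[C@@H]([C@H]([C@@H]([C@H](O1)CO)O)O)O`

C5-C1 and C5-C2 are the bonds to watch in `C(CCc1[c:1]c(c(c(O)c1)O)OC[CH:2]=[CH2:5])O[C@H]1[C@@H]([C@H]([C@@H]([C@H](O1)CO)O)O)O>>Oc1c2[c:1](c(cc1O)CCCO[C@H]1[C@H](O)[C@H]([C@H](O)[C@H](O1)CO)O)[CH2:5][CH:2]CO2`. C5-C1 forms, between C5, the methylene end of the allyl group, and C1, the ring carbon drawn with the unpaired electron. C5-C2 becomes single, and in the product the unpaired electron sits on C2. Nothing has to break. The drawing shows an attack of an aryl radical on an allyl group that makes a six-membered ring.

What stands around the reacting atoms? C1 has two ring neighbours: one carries the oxygen of the allyl ether, and the other carries the three-carbon chain that ends at the sugar. The allyl group is thus tied to the ring through that oxygen. A drawing fixes which atoms are joined, but it gives neither a distance nor an energy, and those have to be known.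

How close do C5 and C1 stand at the saddle point, and what has happened to the allyl double bond there? For the new bond, the computation gives C5-C1 at 2.32 Å in the transition state, and C5-C1 at 1.51 Å at the product end. The allyl double bond needs three values: C5-C2 at 1.32 Å at the reactant end, C5-C2 at 1.34 Å at the transition state and C5-C2 at 1.49 Å at the path's product end.

What does that saddle point cost, and what does the step give back? For energies, numbers mean gas-phase free energy (298 K and 1 atm, low modes after Grimme), counted from the reactant-side minimum. The energies and geometries rest on OrbMol v2 (a neural network potential). The calculation puts the climb at a 6.5 kcal/mol barrier. One question remains, where the step finishes, and the computed answer is a -35.2 kcal/mol reaction energy between the two end minima. A single initial conformer underlies the barrier. The potential approximates ωB97M-V in def2-TZVPD.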